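I begin with the two lactones as drawn. The dimethoxyboryl member is `COB(OC)[C:3]1=[CH:2][C@H:5]2[O:10][C:8](=O)[C@:4]1(F)[CH:1]=[CH:7]2`. The 4-methoxyphenyl member is `COc1ccc([C:3]2=[CH:2][C@@H:5]3[O:10][C:8](=O)[C@@:4]2(F)[CH:1]=[CH:7]3)cc1`. Each has a bridge of C8 and O10 across the ring. C8 carries the carbonyl oxygen and is bonded to C4. O10 is bonded to C5. C4 carries the fluorine. C3 carries the group that varies. C3 is bonded to C4 and double-bonded to C2. C1 is double-bonded to C7. So the varied group stands on a ring carbon right beside a bridgehead.

Now the change itself. The reaction as drawn for the boron case is `COB(OC)[C:3]1=[CH:2][C@H:5]2[O:10][C:8](=O)[C@:4]1(F)[CH:1]=[CH:7]2>>O=[C:8]=[O:10].COB(OC)[c:3]1[c:4](F)[cH:1][cH:7][cH:5][cH:2]1`. Two bonds break. C4-C8 breaks. C5-O10 breaks. C8 and O10 leave as carbon dioxide, `O=C=O`. The remaining ring becomes a benzene ring with fluorine on C4 and the group on C3, here `COB(OC)[c:3]1[cH:2][cH:5][cH:7][cH:1][c:4]1F`. The aryl case ends in `COc1ccc(-[c:3]2[cH:2][cH:5][cH:7][cH:1][c:4]2F)cc1`. I fix the position: the group sits next to C4, an atom that loses a bond.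

What should the group do? The forecaster pictured the dimethoxyboryl group as small and electron-poor. It reasoned that the empty boron orbital would draw on the growing delocalized system as C4 flattened. The forecaster thought the 4-methoxyphenyl group would be twisted and would add little conjugation. It expected the fluorine on C4 to swing toward the aryl ortho hydrogens, and it expected that contact to cost the transition state something the boron member would be spared. The forecaster expected both effects to point the same way. It expected the dimethoxyboryl member to have the lower barrier, and it guessed a size for the gap.

What follows is electronic energy at ωB97M-V/def2-TZVP on geometries from B3LYP-D3(BJ)/def2-SVP in the gas phase wherever nothing else is named, with each barrier counted from the reactant at its lowest located minimum. The blind forecast that the dimethoxyboryl member would have the lower barrier does not hold: the barrier in electronic energy above the reactant at its lowest located minimum at ωB97M-V/def2-TZVP//B3LYP-D3(BJ)/def2-SVP in the gas phase for the 4-methoxyphenyl member, 16.9 kcal/mol, is lower than that for the dimethoxyboryl member, 18.5 kcal/mol. As for the size of the gap, the blind forecast of 1.5 kcal/mol for the gap by which the dimethoxyboryl member would lie below the other, both barriers taken in electronic energy above the reactant at its lowest located minimum at ωB97M-V/def2-TZVP//B3LYP-D3(BJ)/def2-SVP in the gas phase, came out 3.1 kcal/mol too large. Going from the 4-methoxyphenyl group to the dimethoxyboryl group on C3, the barrier in electronic energy above the reactant at its lowest located minimum at ωB97M-V/def2-TZVP//B3LYP-D3(BJ)/def2-SVP in the gas phase of the dimethoxyboryl member lies 1.6 kcal/mol above that of the 4-methoxyphenyl member.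

Now the transition states. The bond orders are of Wiberg's kind, in the IAO basis and the charges are IAO charges, at B3LYP-D3(BJ)/def2-SVP. C4 is the neighbour of C3. The bond to ask about is C4-C8. Then comes C5-O10. The charges on C4, C5, O10 and C8 belong to the same question. The two members are about the same in the C4-C8 distance, the C5-O10 distance, the charge on C4, the charge on C5, the charge on O10 and the charge on C8, all at the transition state.

How do the two bonds stand within each member? I take the aryl case: at the transition state of the 4-methoxyphenyl member, C4-C8 is less advanced than C5-O10. Turning to the boron case, C5-O10 is further along than C4-C8 at the transition state of the dimethoxyboryl member. And where on the path do the two saddle points sit? The transition state is early in both members.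

Next, the end of the step. Both members end in carbon dioxide and a benzene ring. The reaction energy in electronic energy between the separate, relaxed molecules of the two sides at ωB97M-V/def2-TZVP//B3LYP-D3(BJ)/def2-SVP in the gas phase for the 4-methoxyphenyl member, -46.5 kcal/mol, and that for the dimethoxyboryl member, -45.8 kcal/mol, are about the same.

I look at the barriers once more, now with the method that gave the geometries. The barrier in electronic energy above the reactant at its lowest located minimum at B3LYP-D3(BJ)/def2-SVP in the gas phase for the dimethoxyboryl member, 13.3 kcal/mol, is higher than that for the 4-methoxyphenyl member, 11.8 kcal/mol.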